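`CS/[CH:5]=[CH:4]/[CH:6]=[CH2:1].C1CC([CH:7]=[O:9])C1`

Let us begin with the ring of six reacting atoms at the saddle point, C5, C4, C6, C1, O9 and C7, and with the step that holds it: `CS/[CH:5]=[CH:4]/[CH:6]=[CH2:1].C1CC([CH:7]=[O:9])C1>>CS[C@H:5]1[CH:4]=[CH:6][CH2:1][O:9][C@H:7]1C1CCC1`. As drawn, from left to right, this step is a hetero-Diels-Alder reaction of a diene with a heterodienophile. On the diene, C5 carries the sulfur with its methyl group, and C1 is the methylene end. On the aldehyde, C7 is the carbonyl carbon bearing the cyclobutyl ring, and O9 is the carbonyl oxygen. Two bonds form: C5-C7 and C1-O9. C5-C4, C6-C1 and C7-O9 each drop to a single bond, and C4-C6 rises to a double bond. The saddle point is endo, with cyclobutyl as the reference group.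

We have one set of geometries here: the saddle point and the minima on both sides are optimised at B3LYP-D3(BJ)/def2-SVP in the gas phase. Every other level is a single point on those structures. How high is the barrier, and how far does its number differ from one level to the next? Unless something else is named, an energy here is an electronic energy at B3LYP-D3(BJ)/def2-SVP in the gas phase and a barrier is counted from the separated molecules. For the geometry's own level, the calculation finds a 20.3 kcal/mol barrier in electronic energy above the separated molecules at B3LYP-D3(BJ)/def2-SVP in the gas phase. Beside it we write a reaction energy of -26.9 kcal/mol in electronic energy between the separate, relaxed molecules of the two sides at B3LYP-D3(BJ)/def2-SVP in the gas phase.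

Now we take the levels one at a time, beginning with the name that differs from the geometry's own by a single term. Here we write down a 31.5 kcal/mol barrier in electronic energy above the separated molecules at B3LYP/def2-SVP//B3LYP-D3(BJ)/def2-SVP in the gas phase, and next to it a reaction energy of -16.6 kcal/mol in electronic energy between the separate, relaxed molecules of the two sides at B3LYP/def2-SVP//B3LYP-D3(BJ)/def2-SVP in the gas phase. Going from B3LYP-D3(BJ)/def2-SVP to B3LYP/def2-SVP//B3LYP-D3(BJ)/def2-SVP, in electronic energy in the gas phase, raises the barrier, counted from the separated molecules, by 11.2 kcal/mol.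

What happens when we swap one basis set for another and leave the functional alone? The board now carries a 19.8 kcal/mol barrier in electronic energy above the separated molecules at B3LYP-D3(BJ)/6-31G(d)//B3LYP-D3(BJ)/def2-SVP in the gas phase, along with a reaction energy of -26.7 kcal/mol in electronic energy between the separate, relaxed molecules of the two sides at B3LYP-D3(BJ)/6-31G(d)//B3LYP-D3(BJ)/def2-SVP in the gas phase. Going from B3LYP-D3(BJ)/def2-SVP to B3LYP-D3(BJ)/6-31G(d)//B3LYP-D3(BJ)/def2-SVP, in electronic energy in the gas phase, moves the barrier, counted from the separated molecules, by 0.5 kcal/mol: the two values count as about the same.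

Next we return to the original basis set and change the functional. Our entry is an 18.5 kcal/mol barrier in electronic energy above the separated molecules at PBE0-D3(BJ)/def2-SVP//B3LYP-D3(BJ)/def2-SVP in the gas phase, paired with a reaction energy of -35.1 kcal/mol in electronic energy between the separate, relaxed molecules of the two sides at PBE0-D3(BJ)/def2-SVP//B3LYP-D3(BJ)/def2-SVP in the gas phase. Going from B3LYP-D3(BJ)/def2-SVP to PBE0-D3(BJ)/def2-SVP//B3LYP-D3(BJ)/def2-SVP, in electronic energy in the gas phase, lowers the barrier, counted from the separated molecules, by 1.8 kcal/mol.

The remaining two levels change functional and basis set at once. One of them yields a 24.1 kcal/mol barrier in electronic energy above the separated molecules at M06-2X/6-311+G(d,p)//B3LYP-D3(BJ)/def2-SVP in the gas phase, and for the whole step a reaction energy of -29.3 kcal/mol in electronic energy between the separate, relaxed molecules of the two sides at M06-2X/6-311+G(d,p)//B3LYP-D3(BJ)/def2-SVP in the gas phase. Going from B3LYP-D3(BJ)/def2-SVP to M06-2X/6-311+G(d,p)//B3LYP-D3(BJ)/def2-SVP, in electronic energy in the gas phase, raises the barrier, counted from the separated molecules, by 3.8 kcal/mol. The other yields a 26.2 kcal/mol barrier in electronic energy above the separated molecules at ωB97X-D/6-311+G(d,p)//B3LYP-D3(BJ)/def2-SVP in the gas phase, and for the whole step a reaction energy of -27.0 kcal/mol in electronic energy between the separate, relaxed molecules of the two sides at ωB97X-D/6-311+G(d,p)//B3LYP-D3(BJ)/def2-SVP in the gas phase. Going from B3LYP-D3(BJ)/def2-SVP to ωB97X-D/6-311+G(d,p)//B3LYP-D3(BJ)/def2-SVP, in electronic energy in the gas phase, raises the barrier, counted from the separated molecules, by 5.9 kcal/mol.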